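`C[C:4]#[N+:8][O-:9].C[C:6](C)=[N:3]C(F)(F)F`

Which bonds have to be made and broken, and between which of the labelled atoms C4, N8, O9, C6 and N3, in `C[C:4]#[N+:8][O-:9].C[C:6](C)=[N:3]C(F)(F)F>>C[C:4]1=[N:8][O:9][C:6](C)(C)[N:3]1C(F)(F)F`?

As drawn, from left to right, this step is a 1,3-dipolar cycloaddition of a nitrile oxide to an imine.

Two bonds form: C4-N3 and O9-C6. Each joins an atom of one molecule to an atom of the other. No bond between these atoms breaks as drawn. C4-N8 drops to a double bond, and N3-C6 drops to a single bond. N8-O9 is drawn as a single bond on both sides of the arrow.

What does the nitrile oxide bring to these changes? `C[C:4]#[N+:8][O-:9]` is an unbranched chain of C4, N8 and O9 with a methyl group on its carbon end. C4 bears that methyl group and a triple bond to N8. N8 stands in the middle of the chain and carries a formal positive charge. O9 is the terminal atom, bonded to N8 alone, and carries a formal negative charge.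

And the imine? In `C[C:6](C)=[N:3]C(F)(F)F`, C6 bears two methyl groups and a double bond to N3. N3 bears a trifluoromethyl group as its other substituent. No hydrogen stands on C6 or N3.

Which ends meet? The carbon end of the nitrile oxide, C4, bonds to the nitrogen of the imine, N3. The oxygen end, O9, bonds to the imine carbon, C6.

What is new in the product? `C[C:4]1=[N:8][O:9][C:6](C)(C)[N:3]1C(F)(F)F` contains a five-membered ring, closed by the two new bonds and running C4, N8, O9, C6, N3. The formal charges are gone. C4 now bears its methyl group, a double bond to N8 and a single bond to N3. C6 now bears O9, N3 and its two methyl groups. N3 now has three single bonds, to C4, C6 and the trifluoromethyl group.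

Counted from the separated molecules; in this class two molecules meet at the saddle point; all at B3LYP-D3(BJ)/def2-SVP, geometries and harmonic frequencies too, as ideal gases at 298.15 K and 1 atm each. Added here are the changes in zero-point energy and thermal enthalpy and the entropy term, which is minus the temperature times the change in entropy. This reaction's barrier: 5.5 kcal/mol in electronic energy, 19.3 kcal/mol in free energy; the correction is +13.8 kcal/mol. Two molecules become one unit at the saddle point, so free motion turns into vibration: the entropy term alone comes to +13.5 kcal/mol. Over 57 counted reactions of the class: a median of +13.4 kcal/mol, +11.7 kcal/mol to +14.5 kcal/mol for four in five; here it lies inside that range. A margin of 1.7 kcal/mol around the electronic barrier plus 13.4 kcal/mol took in at least four in five of these reactions: keep it for a further reaction. Here: 5.5 kcal/mol plus 13.4 kcal/mol makes 18.9 kcal/mol, against 19.3 kcal/mol computed: 0.4 kcal/mol apart, inside the margin.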